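What does this ketene become in `O=[C:7]=[CH:3]/[CH:2]=[C:9](/C1OCCO1)[CH:8]=[CH2:4]>>O=[C:7]1[CH2:4][CH:8]=[C:9](C2OCCO2)[CH:2]=[CH:3]1`, and which bonds change?

Start with what sits at the two ends of the chain on the left side, `[CH2:4]=[CH:8]/[C:9](=[CH:2]\[CH:3]=[C:7]=O)C1OCCO1`. One end is C7, the ketene carbon, which carries the oxygen and no hydrogen. The other end is C4, the methylene end of a vinyl group whose inner carbon is C8. C9 bears that vinyl group, and it also bears a dioxolane ring, joined through the carbon between the ring's two oxygens.

As drawn, from left to right, this step is a six-electron ring closure of a dienylketene to a cyclohexa-2,4-dienone.

The right side, `O=[C:7]1[CH:3]=[CH:2][C:9](C2OCCO2)=[CH:8][CH2:4]1`, is a ring of six carbons with a ketone group in it. The new bond is C7-C4, and it closes that ring. The drawing shows no bond that breaks outright; what is gone are three double bonds of the left side. C7-C3 drops to a single bond, and C7 is now the carbonyl carbon of the ketone. C3-C2 rises to a double bond. C2-C9 drops to a single bond. C9-C8 rises to a double bond. C8-C4 drops to a single bond, and C4 is now a ring methylene beside the carbonyl carbon. C9 stands opposite C7 in the new ring.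

The level is B3LYP-D3(BJ)/def2-SVP in the gas phase, for geometries and harmonic frequencies too; the class is one in which one molecule becomes another; a reaction energy here is the product side's energy less the reactant side's, taken between the reactant and the product, each at its lowest located minimum; free energies are for ideal gases at 298.15 K, each species at 1 atm. This step's reaction energy is -25.6 kcal/mol in electronic energy and -23.1 kcal/mol in free energy: a correction of +2.5 kcal/mol. +1.6 kcal/mol is the entropy term by itself: with the count of molecules unchanged, translation carries over and rotation nearly so; beside the entropy term stands +0.9 kcal/mol of zero-point energy and thermal enthalpy. Over all 14,077 computed steps in which one molecule becomes another, whatever their class, none larger than 26 non-hydrogen atoms, the corrections have their median at 0.0 kcal/mol; -1.7 kcal/mol to +2.8 kcal/mol holds four in five; a step of an unknown class can go by its electronic reaction energy alone, give or take 2.8 kcal/mol. Within the class, over 127 counted steps, the correction has its median at +3.4 kcal/mol; +2.6 kcal/mol to +4.3 kcal/mol holds four of five; this step lies under that range. For a further step of the class: add 3.4 kcal/mol to its electronic reaction energy to obtain the one in free energy; margin 0.9 kcal/mol, as far as that range reaches from the median; a margin here is on the correction alone, not on the reaction energy's own accuracy. On this step the coarser rule adds nothing: -25.6 kcal/mol against -23.1 kcal/mol computed, 2.5 kcal/mol apart, inside the coarser rule's margin of 2.8 kcal/mol. By the class's median, -25.6 kcal/mol plus 3.4 kcal/mol, the estimate for this step is -22.2 kcal/mol: a gap of 0.9 kcal/mol to the computed -23.1 kcal/mol, inside the class's margin of 0.9 kcal/mol; of the two the class's rule lands nearer; since the class's margin is the longer side of the class's range, a step beyond the end nearer the median can still lie inside that margin.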